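Through this whole step every bond stays in place, the same atoms stay joined to the same neighbours, and the start and the end look alike on the board. Let us put the molecule up: `Cc1ccc(-c2c[c:7]3c(ncn[c:1]3[NH:6][C:4](=[O:2])[CH:3]3CC3)o2)cc1`. What happens here is a turn about the carbon-nitrogen bond in an N-aryl amide. The moving part is C4-N6, and we walk along it from both ends. On the C4 end sit O2, the carbonyl oxygen, and C3, a member of the cyclopropane ring. On the N6 end sit H6 and C1, and C1 belongs to a pyrimidine ring; its neighbour C7 is a fusion atom shared with a furan ring, and the furan carries a methylphenyl group at its far end. We treat that whole fused block as a passenger riding on N6 through C1-N6. Both geometries and energies were taken from a neural network potential named OrbMol v2. Now we write our questions on the board and take each answer along the path. As C4-N6 turns, which atom sits on the side of O2 at each end? The side of O2 is held by C1 at the start and by H6 at the end. How do we follow the turn itself in angles? At the start the dihedral angle O2-C4-N6-H6 is about 170°, at the saddle point 70°, at the end about 20°. The dihedral angle O2-C4-N6-C1 goes from about 0° at the start to -68° at the transition state and to about -175° at the end. What sits where at the top of the path? At the saddle point C1 and H6 straddle the carbonyl plane and lean toward O2. What happens to the turning bond and to the geometry at N6? C4-N6 is 1.38 Å at the start, 1.45 Å at the transition state and 1.39 Å at the end. The total of the bond angles around N6 is 359° at the start, about 345° at the saddle and 359° at the end. Do the other bonds on C4 take part? At the start C4-O2 is 1.21 Å, at the transition state 1.20 Å, at the end 1.21 Å. C4-C3 comes to 1.48 Å at the saddle point, against 1.49 Å at the start and 1.49 Å at the end. The potential imitates ωB97M-V with def2-TZVPD. Does the fused block on C1 stay still while all this goes on? The group joined through C1-N6 turns as well. At the start the tilt about C1-N6, counted from flat, is about 15°, at the saddle point about 30°, at the end about 40°. Last we turn to the energies and ask what the crossing costs. Gas-phase electronic energy is meant, counted from the starting form. Our path gives a 13.6 kcal/mol barrier. The path began from a single starting conformer. The step ends 3.4 kcal/mol above its start, which leaves 10.2 kcal/mol for the reverse step. Just one of the two paths over the top was followed.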